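`CC[N+:7](=[CH2:1])[C-:4](C#N)[C:6](CC(C)C)=[O:8]>>CC[N:7]1[CH2:1][O:8][C:6](CC(C)C)=[C:4]1C#N`

`CC[N+:7](=[CH2:1])[C-:4](C#N)[C:6](C1CCCC1)=[O:8]>>CC[N:7]1[CH2:1][O:8][C:6](C2CCCC2)=[C:4]1C#N`

The two reactions drawn here belong to one class: read from left to right, each is a ring closure of an acyl azomethine ylide to a 4-oxazoline.

The isobutyl member and the cyclopentyl member share one reacting skeleton. In each reactant, N7 carries a formal positive charge, an ethyl group and a double bond to the methylene carbon C1. Its remaining neighbour, C4, carries a formal negative charge and a cyano group and is joined to the carbonyl carbon C6, whose oxygen is O8. In both reactions one new bond forms, C1-O8, and no bond breaks. N7-C1 drops to a single bond, C6-O8 drops to a single bond, and C4-C6 rises to a double bond. The formal charges on N7 and C4 disappear. The one group that is changed sits on C6: the isobutyl member has an open branched chain, attached through its methylene carbon, and the cyclopentyl member has a saturated carbon ring, attached through a ring carbon. C6 keeps its three neighbours while its bonds to C4 and O8 change order, and it stands next to O8, where the new bond forms. Each product is a neutral five-membered ring of one nitrogen, one oxygen and three carbons. Around it the sequence runs N7, C1, O8, C6, C4 and back to N7.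

Which barrier is the lower is said only for gaps over 1.0 kcal/mol; the zero of both barriers is the reactant at its lowest located minimum; the numbers compared are electronic energies at B3LYP-D3(BJ)/def2-SVP; the geometries come from the gas phase for both media.

In the gas phase one finds a barrier of 8.8 kcal/mol for the isobutyl member and of 10.0 kcal/mol for the cyclopentyl member; between the two lies a gap of 1.2 kcal/mol, the isobutyl member being the lower.

In a conductor-like polarizable continuum model of acetonitrile, the isobutyl member has a barrier of 9.0 kcal/mol and the cyclopentyl member one of 10.4 kcal/mol: the two lie 1.4 kcal/mol apart, and the isobutyl member has the lower barrier.

The change from the gas phase to the conductor-like model of acetonitrile moves the isobutyl member's barrier by +0.2 kcal/mol and the cyclopentyl member's by +0.4 kcal/mol; the cyclopentyl member's barrier less the isobutyl member's makes a gap of +1.2 kcal/mol before the change and of +1.4 kcal/mol after, a move of 0.2 kcal/mol.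

Taking the counted pairs of the class together, 30 pairs of 33 reactions, a barrier's move has a median size of 0.9 kcal/mol, a gap's move one of 0.4 kcal/mol, and eight of ten gaps move by no more than 0.8 kcal/mol; of the 16 pairs with a called gap in the gas phase the order is the same in the conductor-like model of acetonitrile for 14, the other way round for none and too close to call for 2; this pair is among those counted.

For a further pair of this class, take the gap in the gas phase as the estimate of the gap in the conductor-like model of acetonitrile, usually to within 0.8 kcal/mol; the barriers themselves move at least twice as far: 0.9 kcal/mol in the median against 0.4 kcal/mol; what is counted is what the change of medium does to a pair's gap, not the error of the continuum model.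

This pair's gap moves by 0.2 kcal/mol, within the allowance of 0.8 kcal/mol; and the order stands: the lower barrier is the isobutyl member's in the gas phase and in the conductor-like model of acetonitrile.

How often such an estimate holds was counted on some computed cases of the class; for further cases it may hold less often.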